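I start with the drawings. I have `O=[C:2]1[CH2:4][C@@H:9](C2CC2)[O:3]1` and `O=[C:2]1[CH2:4][C@H:9](c2ccc(Br)cc2)[O:3]1`. Each is a four-membered ring of three carbons and one oxygen. In that ring C2 carries the carbonyl oxygen and is bonded to O3 and to C4. C4 is a plain methylene. C9 closes the ring between C4 and O3, and it bears the one group that varies. One group is cyclopropyl, a three-membered carbon ring. The other is 4-bromophenyl, a six-membered carbon ring with bromine opposite its point of attachment.

Now the reaction, written for the cyclopropyl member: `O=[C:2]1[CH2:4][C@@H:9](C2CC2)[O:3]1>>O=[C:2]=[O:3].C1CC1[CH:9]=[CH2:4]`. The 4-bromophenyl member runs the same way: `O=[C:2]1[CH2:4][C@H:9](c2ccc(Br)cc2)[O:3]1>>O=[C:2]=[O:3].Brc1ccc([CH:9]=[CH2:4])cc1`. Two bonds break, C4-C2 and C9-O3. C4-C9 rises to a double bond, and O3-C2 rises to a double bond. The ring opens into two molecules: carbon dioxide and an alkene.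

I place the change next. The varied group stands directly on C9, an atom that loses its bond to O3 and gains double-bond character toward C4. Nothing else differs between the two members.

What does this swap do to the barrier? And what does it do at the transition state? I take the barrier now. What follows is electronic energy at ωB97M-V/def2-TZVP on geometries from B3LYP-D3(BJ)/def2-SVP in the gas phase wherever nothing else is named, with each barrier counted from the reactant at its lowest located minimum. In the calculation, going from the 4-bromophenyl member to the cyclopropyl member lowers the barrier in electronic energy above the reactant at its lowest located minimum at ωB97M-V/def2-TZVP//B3LYP-D3(BJ)/def2-SVP in the gas phase by 1.3 kcal/mol, from 39.2 kcal/mol to 37.9 kcal/mol.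

Now the transition states, one bond at a time. The bond orders are of Wiberg's kind, in the IAO basis and the charges are IAO charges, at B3LYP-D3(BJ)/def2-SVP. The group stands on C9, and C9-O3 is the breaking bond at that atom. I set it against C4-C2 on the other side of the ring. For the cyclopropyl member, which of the two has moved on further? At the transition state of the cyclopropyl member, C9-O3 is further along than C4-C2. And the 4-bromophenyl member? At the transition state of the 4-bromophenyl member, C4-C2 is less advanced than C9-O3. Where on the path does the saddle point stand for each? The transition state is central in both members.

I turn to what the two members share. The two members are about the same in the share of its change in bond order that C4-C2 has made, the share of its change in bond order that C9-O3 has made, the charge on C4, the charge on O3 and the charge on C2, all at the transition state. That leaves C9, the atom carrying the group. What charge sits there in each member? The charge on C9 at the transition state of the 4-bromophenyl member, 0.08 e, is more negative than that at the transition state of the cyclopropyl member, 0.11 e.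

Next, the end of the step. Carbon dioxide, `O=C=O`, leaves in both members, beside `C=CC1CC1` in one and `C=Cc1ccc(Br)cc1` in the other. Where does each step end? The reaction energy in electronic energy between the separate, relaxed molecules of the two sides at ωB97M-V/def2-TZVP//B3LYP-D3(BJ)/def2-SVP in the gas phase for the cyclopropyl member, -7.4 kcal/mol, is higher than that for the 4-bromophenyl member, -10.0 kcal/mol.

One more look at the two barriers. The barrier in electronic energy above the reactant at its lowest located minimum at B3LYP-D3(BJ)/def2-SVP in the gas phase for the 4-bromophenyl member, 32.0 kcal/mol, is lower than that for the cyclopropyl member, 33.3 kcal/mol.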